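Which bonds have to be made and which broken, atom by atom, reads off the labelled drawing: `Cl[C:6]#[N+:7][O-:1].C[C@H](Br)[CH:9]=[O:4]>>C[C@H](Br)[C@H:9]1[O:1][N:7]=[C:6](Cl)[O:4]1`. As drawn, from left to right, this step is a 1,3-dipolar cycloaddition of a nitrile oxide to a carbonyl group. C6-O4 and O1-C9 are the two bonds to make, and both are new on the product side. Gone are the third bond of C6-N7, which drops to a double bond, and the second bond of O4-C9, which drops to a single bond. On the left stands the nitrile oxide `[O-:1][N+:7]#[C:6]Cl`, an open chain of O1, N7 and C6 with chlorine on C6. N7 carries the formal plus charge and O1 the formal minus charge. Its partner is the aldehyde `C[C@H](Br)[CH:9]=[O:4]`, where C9 bears O4, one hydrogen and a stereocentre carbon with bromine and a methyl group on it. On the right, `C[C@H](Br)[C@H:9]1[O:1][N:7]=[C:6](Cl)[O:4]1` is a neutral five-membered ring running C9, O1, N7, C6, O4, and C9 is a stereocentre as drawn. All energies are electronic energies in the gas phase; reaction energies are differences between the separate, relaxed molecules of the two sides; both levels are run on one set of geometries, from B3LYP-D3(BJ)/def2-SVP. This step's reaction energy is -40.5 kcal/mol at B3LYP-D3(BJ)/def2-SVP and -49.2 kcal/mol at ωB97M-V/def2-TZVP, a shift of -8.7 kcal/mol. For this class (73 counted steps), the same change of level shifts the reaction energy by -7.9 kcal/mol in the median, by -9.0 kcal/mol to -6.8 kcal/mol in eight of ten; this step, one of those counted, lies inside that span. For a further step of this class, the estimate of the reaction energy at ωB97M-V/def2-TZVP is the value at B3LYP-D3(BJ)/def2-SVP less 7.9 kcal/mol; 1.1 kcal/mol is the margin, that span's farthest reach from its median; it is the shift's spread that the margin measures: how near either level comes to the true value is another matter. This step by the rule: -40.5 kcal/mol less 7.9 kcal/mol comes to -48.4 kcal/mol; the calculation at ωB97M-V/def2-TZVP has -49.2 kcal/mol, 0.8 kcal/mol away, inside the margin.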